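The bonds to be made are named by the atom labels in `C[N-:3][N+:5]#[C:8]C(F)(F)F.CCC[C:2]#[N:7]>>CCC[c:2]1[n:3](C)[n:5][c:8](C(F)(F)F)[n:7]1`. The step drawn here, read from left to right, is a 1,3-dipolar cycloaddition of a nitrile imine to a nitrile. Two bonds form, C8-N7 and N3-C2, and each joins an end of one molecule to an end of the other. The nitrile imine, `C[N-:3][N+:5]#[C:8]C(F)(F)F`, is an open chain of three reacting atoms: N3 carries the negative formal charge and a methyl group, N5 in the middle carries the positive formal charge, and C8, joined to N5 by a triple bond, carries a trifluoromethyl group. The nitrile, `CCC[C:2]#[N:7]`, brings C2, which bears a propyl group, and N7, with a triple bond between them. The product, `CCC[c:2]1[n:7][c:8](C(F)(F)F)[n:5][n:3]1C`, holds a new five-membered ring, closed by the two new bonds. C8-N5 and N7-C2, drawn triple in the reactants, are bonds of that ring, N3 now bears its methyl group, N5 and C2, and the formal charges of the chain are gone. Counted from the separated molecules: electronic energies, gas phase, geometries from B3LYP-D3(BJ)/def2-SVP throughout. This step's barrier is 9.7 kcal/mol at B3LYP/def2-SVP and 4.7 kcal/mol at B3LYP-D3(BJ)/def2-SVP: it moves by -5.0 kcal/mol. Among the 39 steps of its class computed alike the median move is -5.7 kcal/mol; between -6.8 kcal/mol and -4.6 kcal/mol lie eight of ten: this step lies inside that span. For a next step computed alike expect the barrier at B3LYP-D3(BJ)/def2-SVP within 1.1 kcal/mol of its barrier at B3LYP/def2-SVP plus the class's median: eight of ten or more of the counted steps lay inside. Taken as it is, this step's barrier at B3LYP/def2-SVP misses the one at B3LYP-D3(BJ)/def2-SVP by 5.0 kcal/mol; the sum with the median, 4.0 kcal/mol, is 0.7 kcal/mol off, within the allowance. This step is one of the 39 steps counted.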